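A: In `O=[C:4]1[CH2:9]/[C:8](=C\OC(F)(F)F)[O:7]1>>O=[C:4]=[CH2:9].FC(F)(F)OC=[C:8]=[O:7]`, the reactant carries a carbonyl oxygen on C4, two hydrogens on C9, and on C8 a double bond out of the ring to a carbon that bears one hydrogen and a trifluoromethoxy group.

B: And the ring itself?

A: The ring has four members. C9 links C4 to C8 on one side, and O7 links the same two carbons on the other.

B: So O7 stands between the carbonyl carbon and the carbon with the side chain. Which bonds have to go to reach the two products?

A: Read the right-hand side. `[CH2:9]=[C:4]=O` contains C4 and C9, with the carbonyl oxygen and the two hydrogens. `[O:7]=[C:8]=COC(F)(F)F` contains C8 and O7, with the side chain that stood on C8.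

B: Then the ring is cut across two opposite sides.

A: Yes. C9-C8 breaks, and C4-O7 breaks.

B: What becomes of the two ring bonds that survive the cut?

A: C9-C4 rises to a double bond, and O7-C8 rises to a double bond. C4 then has two double bonds, one to its carbonyl oxygen and one to C9. C8 also has two, one to O7 and one to the carbon outside the ring.

B: So each product is a chain of carbon, carbon and oxygen joined by double bonds.

A: Right. They differ at one end: a methylene end in one, and in the other a carbon with one hydrogen and the trifluoromethoxy group.

B: That group stays on the carbon next to C8 throughout, and the double bond from C8 out of the ring stays as drawn.

A: Energies are electronic, at B3LYP-D3(BJ)/def2-SVP; the barrier is counted from the minimum at the reactant end of the path; each number in a solvent rests on single points at the gas-phase geometries and is set against the gas phase; 0.5 kcal/mol or less counts as about the same.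

B: The calculation gives this ring cleavage a barrier of 43.8 kcal/mol in the gas phase.

A: The conductor-like model lowers the barrier by 5.4 kcal/mol in acetonitrile and lowers it by 2.9 kcal/mol in toluene.

B: SMD lowers the barrier by 4.9 kcal/mol in acetonitrile and lowers it by 1.9 kcal/mol in toluene.

A: The two continuum models part most for toluene: SMD gives a barrier 1.0 kcal/mol higher than the conductor-like model.

B: The charges are IAO charges.

A: The labelled atoms are C4, C9, C8 and O7, the atoms of the ring as drawn: C9-C8 breaks, C4-O7 breaks, C9-C4 rises to a double bond and O7-C8 rises to a double bond.

B: The labelled atoms bear 0.35 e more charge, whatever its sign, at the transition state than at the reactant end of the path.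

A: Of every 100 steps computed alike whose labelled atoms bear over 0.10 e more charge, signs aside, at the transition state, acetonitrile in the conductor-like model lowers the barrier in 62, leaves it about the same in 21 and raises it in 17: this step is one of the 62 with the lower barrier; in SMD acetonitrile lowers this step's barrier.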